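`COC(=O)C[S:4][O:8][CH2:9][C:6]#[C:3]C(C)(C)C`

Which bonds have to be made and broken? The bond C3-S4 forms and the bond C9-O8 breaks in `COC(=O)C[S:4][O:8][CH2:9][C:6]#[C:3]C(C)(C)C>>COC(=O)C[S@@:4](=[O:8])[C:3](C(C)(C)C)=[C:6]=[CH2:9]`. The step drawn here, read from left to right, is a [2,3]-sigmatropic rearrangement of a propargylic sulfenate to an allenyl sulfoxide.

What is the starting molecule? The reactant `COC(=O)C[S:4][O:8][CH2:9][C:6]#[C:3]C(C)(C)C` is an open chain with S4 near its middle. On one side, S4 is bonded to a methylene carbon that carries a methyl ester group. On the other side, S4 is bonded to O8, and O8 to the methylene carbon C9. C9 is bonded to C6, C6 is joined to C3 by a triple bond, and C3 carries a tert-butyl group.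

What changes beyond the two drawn bonds? C3-C6 drops to a double bond, C6-C9 rises to a double bond, and O8-S4 rises to a double bond. At the saddle point, S4, O8, C9, C6 and C3 form a ring of five atoms.

What is new in the product? In `[CH2:9]=[C:6]=[C:3]([S@:4](=[O:8])CC(=O)OC)C(C)(C)C`, the allene unit runs from C3 through C6 to the methylene end C9. C3 now bears S4 beside its tert-butyl group, and S4 is a sulfoxide sulfur, drawn with one defined configuration.

Both barriers count from the reactant at its lowest located minimum, at B3LYP-D3(BJ)/def2-SVP in the gas phase, with geometries and harmonic frequencies of that level; in this class one molecule passes through the saddle point. The energy that vibrations keep at absolute zero, the zero-point energy, differs between starting point and saddle point: that difference is added to the electronic barrier. -1.5 kcal/mol: that is the correction of this step, whose barrier is 21.6 kcal/mol in electronic energy and 20.1 kcal/mol with zero-point energy. -1.5 kcal/mol is the median correction over 72 of the class's steps, and -1.8 kcal/mol to -1.3 kcal/mol holds four in five of them; the step told here lies inside that range. With 1.5 kcal/mol taken off, the electronic barrier met the barrier with zero-point energy within 0.3 kcal/mol in at least four of five counted steps; the same serves for a further step of the class. 21.6 kcal/mol less 1.5 kcal/mol leaves 20.1 kcal/mol; computed: 20.1 kcal/mol; the gap, 0.0 kcal/mol, lies inside the margin.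

How often such an estimate holds was counted on some computed cases of the class; for further cases it may hold less often.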